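`CCc1cccc([C:6]#[N+:4][S-:8])c1.C[CH:1]=[CH2:9]`

Note to self, on what "the barrier" of one saddle point actually is. Start with the drawing. C6 carries the aryl ring, which has an ethyl group meta to it, and C6 is joined to N4, which is joined to the terminal S8. N4 bears a formal plus charge and S8 a formal minus charge. In the alkene, C1 carries the methyl group and C9 is the methylene end. The reaction as drawn: `CCc1cccc([C:6]#[N+:4][S-:8])c1.C[CH:1]=[CH2:9]>>CCc1cccc([C:6]2=[N:4][S:8][C@H:1](C)[CH2:9]2)c1`. As drawn, from left to right, this step is a 1,3-dipolar cycloaddition of a nitrile sulfide to an alkene.

Reading across the arrow, C6-C9 forms, and S8-C1 forms in the same step. C9-C1 drops to a single bond. C6-N4 is drawn triple on the left and double on the right. The product holds a five-membered ring, and its formal charges are gone.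

So, what to pin down: how high is this saddle point above the two separated molecules, how far does that number move from one kind of energy to the next, and where does the step end up?

The level is ωB97M-V/def2-TZVP//B3LYP-D3(BJ)/def2-SVP in the gas phase and the energies are given in electronic energy, unless something else is named; a barrier is counted from the separated molecules. Starting from the bare electronic energy, the calculation finds a barrier in electronic energy above the separated molecules at ωB97M-V/def2-TZVP//B3LYP-D3(BJ)/def2-SVP in the gas phase that comes to 9.8 kcal/mol.

Now go through the kinds of energy in turn. The next entry is a barrier in electronic energy with zero-point energy above the separated molecules at ωB97M-V/def2-TZVP//B3LYP-D3(BJ)/def2-SVP in the gas phase that comes to 10.8 kcal/mol. Enthalpy comes after that, with a barrier in enthalpy above the separated molecules at ωB97M-V/def2-TZVP//B3LYP-D3(BJ)/def2-SVP in the gas phase that comes to 10.3 kcal/mol. For the shift itself, going from electronic energy to enthalpy at B3LYP-D3(BJ)/def2-SVP in the gas phase moves the barrier, counted from the separated molecules, by 0.6 kcal/mol, which counts as about the same.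

The free energy is the next stop, and the step there shows a barrier in free energy (harmonic, 1 atm) above the separated molecules at ωB97M-V/def2-TZVP//B3LYP-D3(BJ)/def2-SVP in the gas phase that comes to 22.7 kcal/mol. As a shift, going from electronic energy to free energy (harmonic, 1 atm) at B3LYP-D3(BJ)/def2-SVP in the gas phase raises the barrier, counted from the separated molecules, by 13.0 kcal/mol.

Then the low modes. The treatment after Grimme gives each vibration an entropy between that of a harmonic oscillator and that of a free rotor, the softer the vibration the closer to the rotor, while zero-point energy and enthalpy stay harmonic. With it the calculation has a barrier in free energy (low modes after Grimme, 1 atm) above the separated molecules at ωB97M-V/def2-TZVP//B3LYP-D3(BJ)/def2-SVP in the gas phase that comes to 23.4 kcal/mol. Counted as a shift, going from electronic energy to free energy (low modes after Grimme, 1 atm) at B3LYP-D3(BJ)/def2-SVP in the gas phase raises the barrier, counted from the separated molecules, by 13.6 kcal/mol.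

The standard state is the remaining switch. The harmonic treatment now gives a barrier in free energy (harmonic, 1 M) above the separated molecules at ωB97M-V/def2-TZVP//B3LYP-D3(BJ)/def2-SVP in the gas phase that comes to 20.9 kcal/mol, and as a shift, going from electronic energy to free energy (harmonic, 1 M) at B3LYP-D3(BJ)/def2-SVP in the gas phase raises the barrier, counted from the separated molecules, by 11.1 kcal/mol. The low modes after Grimme give a barrier in free energy (low modes after Grimme, 1 M) above the separated molecules at ωB97M-V/def2-TZVP//B3LYP-D3(BJ)/def2-SVP in the gas phase that comes to 21.5 kcal/mol, and as a shift, going from electronic energy to free energy (low modes after Grimme, 1 M) at B3LYP-D3(BJ)/def2-SVP in the gas phase raises the barrier, counted from the separated molecules, by 11.7 kcal/mol.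

That leaves the far end of the path. The step has a reaction energy of -47.2 kcal/mol in electronic energy between the minima at the two ends of the path at ωB97M-V/def2-TZVP//B3LYP-D3(BJ)/def2-SVP in the gas phase. The path also has a reaction energy of -38.4 kcal/mol in electronic energy between the minima at the two ends of the path at B3LYP-D3(BJ)/def2-SVP in the gas phase.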